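`CCC[C:6](=[CH2:4])[N-:9][N+:8]#[C:7]C`

A propyl group sits on C6, a methyl group sits on C7, and C4 is a methylene end on C6: `CCC[C:6](=[CH2:4])[N-:9][N+:8]#[C:7]C>>CCC[C:6]1=[N:9][N:8]=[C:7](C)[CH2:4]1`. As drawn, from left to right, this step is a 1,5-electrocyclisation of an N-vinyl nitrile imine.

On the left is an open chain. C6 carries C4 by a double bond and is singly bonded to N9, which has the formal negative charge. N9 is singly bonded to N8, which has the formal positive charge and a triple bond to C7. On the right is a five-membered ring of C6, N9, N8, C7 and C4 with no formal charges, and C4 is a ring methylene between C6 and C7. The one new bond is C7-C4, and it closes the ring. No bond is gone outright. C6-C4 drops to a single bond, N9-C6 rises to a double bond, and C7-N8 drops from a triple to a double bond.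

Each reaction energy is taken between the reactant and the product, each at its lowest located minimum; both levels are run on one set of geometries, from B3LYP-D3(BJ)/def2-SVP; electronic energies in the gas phase are used throughout. The reaction energy of this step is -38.2 kcal/mol at B3LYP/def2-SVP, -39.5 kcal/mol at B3LYP-D3(BJ)/def2-SVP: the reaction energy shifts by -1.3 kcal/mol. In this class, with 133 steps counted, the shift has its median at -1.5 kcal/mol; -2.1 kcal/mol to -0.7 kcal/mol holds eight of ten; this step is among those counted and lies inside that span. On a further step of the class, the class's rule gives its reaction energy at B3LYP-D3(BJ)/def2-SVP as the one at B3LYP/def2-SVP less 1.5 kcal/mol, with a margin of 0.8 kcal/mol, that span's farthest reach from its median; such a margin covers the move from one level to the other and says nothing of the error left at the second. This step by the rule: -38.2 kcal/mol less 1.5 kcal/mol comes to -39.7 kcal/mol; the value computed at B3LYP-D3(BJ)/def2-SVP is -39.5 kcal/mol; 0.2 kcal/mol apart, inside the margin. B3LYP-D3(BJ)/def2-SVP puts this step's reaction energy too high: on the same geometries ωB97M-V/def2-TZVP gives -50.6 kcal/mol.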